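In `CC(=O)Oc1cccc([C:6]#[N+:1][S-:3])c1.Cl[C:2]#[CH:8]>>CC(=O)Oc1cccc(-[c:6]2[n:1][s:3][c:2](Cl)[cH:8]2)c1`, the carbon C6 bears a benzene ring, C2 bears chlorine and C8 bears hydrogen. As drawn, from left to right, this step is a 1,3-dipolar cycloaddition of a nitrile sulfide to an alkyne. The benzene ring carries a second substituent, an acetate ester joined through its single-bonded oxygen, and one ring carbon lies between the carbon bearing that oxygen and the carbon bearing C6. The ester group keeps all its bonds as drawn, and the benzene ring does as well. The reacting part of the first molecule is a chain of three atoms, C6, N1 and S3. C6 is triply bonded to N1; N1 carries a formal positive charge and is singly bonded to S3; S3 carries a formal negative charge and has no other substituent. The second molecule has two carbons, C2 and C8, joined by a triple bond. These two carbons differ in what they carry, and the drawn product shows which end of the chain meets which. Two bonds form, and each joins an end of the chain to a carbon of the alkyne: C6-C8 links the chain carbon to the hydrogen-bearing carbon, and S3-C2 links sulfur to the chlorine-bearing carbon. The product holds a new five-membered ring of C6, N1, S3, C2 and C8, an isothiazole. In a Kekulé drawing of this ring, C6-N1 and C8-C2 are double bonds, where the reactants have triple bonds. C6 bears the benzene ring, C2 bears chlorine and sulfur, C8 bears hydrogen, and N1 and S3 carry no formal charge. In this class two molecules meet at the saddle point; level, geometries and harmonic frequencies: B3LYP-D3(BJ)/def2-SVP, gas phase; both barriers count from the separated molecules. Zero-point energy is what a molecule's vibrations keep at absolute zero; a barrier takes in its change from starting point to saddle point. A correction of +0.3 kcal/mol leads from 7.5 kcal/mol in electronic energy to 7.8 kcal/mol with zero-point energy. Over 337 counted reactions of the class: a median of +0.5 kcal/mol, +0.3 kcal/mol to +0.8 kcal/mol for four in five. Adding 0.5 kcal/mol to the electronic barrier of each of these reactions gave the one with zero-point energy to within 0.3 kcal/mol in at least four cases in five: the margin to keep. Here: 8.0 kcal/mol by the sum, 7.8 kcal/mol by the calculation: 0.2 kcal/mol apart, inside the margin.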